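`Clc1ccc([C:5]2=[CH:2][C@H:7]3O[C@@H:1]2[CH:6]=[CH:9]3)cc1`

Start with the drawing: a para-chlorophenyl group sits on C5, and C5 is bonded directly to C1, a carbon that also carries the ring oxygen and one hydrogen. The whole step: `Clc1ccc([C:5]2=[CH:2][C@H:7]3O[C@@H:1]2[CH:6]=[CH:9]3)cc1>>Clc1ccc(-[c:5]2[cH:2][cH:7]o[cH:1]2)cc1.[CH:9]#[CH:6]`. As drawn, from left to right, this step is a retro-Diels-Alder loss of an alkyne from a 7-oxanorbornadiene to a furan. On the left stands one bicyclic molecule. C1 and C7 are its two bridgeheads, and one oxygen links them. C7 also has one hydrogen. Two carbon bridges join the same bridgeheads: C5 and C2, linked by a double bond, and C6 and C9, linked by another. C2, C6 and C9 each bear one hydrogen. On the right stand two molecules. One is the furan, a five-membered ring with one oxygen, carrying the chlorophenyl group. The other is ethyne, with one hydrogen on each carbon. Every pair of atoms bonded on the right is already bonded on the left, so no new connection appears. Two bonds break: C7-C9 and C1-C6. In the Kekulé drawing of the furan, C2-C5 drops to a single bond, while C7-C2 and C5-C1 each rise to a double bond. In ethyne, C6-C9 rises to a triple bond. All energies are electronic energies in the gas phase; the geometries come from B3LYP-D3(BJ)/def2-SVP and stay the same at both levels; reaction energies are differences between the separate, relaxed molecules of the two sides. From M06-2X/def2-TZVP to ωB97M-V/def2-TZVP this step's reaction energy goes from 12.6 kcal/mol to 16.4 kcal/mol; that is a shift of +3.8 kcal/mol. Over 242 counted steps of this class, the median shift is +4.5 kcal/mol and eight of ten fall between +3.7 kcal/mol and +5.5 kcal/mol; this step is among those counted and lies inside that span. With a further step of this class in hand, the reaction energy at ωB97M-V/def2-TZVP is estimated as the one at M06-2X/def2-TZVP plus 4.5 kcal/mol; the margin is 1.0 kcal/mol, as far as that span reaches from the median; it is the shift's spread that the margin measures: how near either level comes to the true value is another matter. Worked on this step, 12.6 kcal/mol plus 4.5 kcal/mol makes 17.1 kcal/mol, where ωB97M-V/def2-TZVP gives 16.4 kcal/mol, 0.7 kcal/mol away, inside the margin.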